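Student: Which bonds change when these two molecules combine, and what does the step's reaction energy come to in each of two kinds of energy?

Tutor: Six atoms make up the ring in which the bonds change, and the labels in `C[C:7](=[CH2:1])[CH:9]=[O:2].C1C[CH:3]=[CH:8]1>>C[C:7]1=[CH:9][O:2][C@@H:3]2CC[C@@H:8]2[CH2:1]1` pick them out: C1, C7, C9, O2, C3 and C8. As drawn, from left to right, this step is a hetero-Diels-Alder reaction of a heterodiene with an alkene. On the left stands an unsaturated aldehyde: its heterodiene runs from the methylene end C1 through C7 and C9 to the carbonyl oxygen O2, and a methyl group sits on C7. Beside it stands cyclobutene, a four-membered ring whose alkene carbons are C3 and C8. On the right stands one molecule with two fused rings: a six-membered ring that holds O2, and a four-membered ring that shares C3 and C8 with it. Two bonds form: C1-C8 joins the methylene end to one alkene carbon, and O2-C3 joins the oxygen to the other. No bond breaks as drawn. C1-C7 drops to a single bond. C9-O2 drops to a single bond. C8-C3 drops to a single bond. C7-C9 rises to a double bond. C3 and C8 become stereocentres, each drawn with a defined configuration in the product.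

The class is one in which two molecules become one; both reaction energies are differences between the separate, relaxed molecules of the two sides, product side less reactant side; the geometries, the harmonic frequencies and the energies all come from one level, B3LYP-D3(BJ)/def2-SVP in the gas phase; 298.15 K, every species an ideal gas at 1 atm. A correction of +18.7 kcal/mol leads from this step's reaction energy of -34.8 kcal/mol in electronic energy to -16.1 kcal/mol in free energy. +14.5 kcal/mol is the entropy term by itself: two freely moving molecules have become one, which trades translation and rotation for vibration; the rest of the correction, +4.2 kcal/mol, is zero-point energy and thermal enthalpy. Leaving the class aside and counting all 22,021 computed steps in which two molecules become one, none larger than 28 non-hydrogen atoms, the middle one of the corrections is +18.1 kcal/mol; four in five stay between +16.1 kcal/mol and +19.7 kcal/mol; so a step of no known class is estimated by its electronic reaction energy plus 18.1 kcal/mol, with 2.0 kcal/mol as the margin. The margin is too narrow for some kinds of joining, though, whose correction is only about 15 kcal/mol. Set apart as this class, 174 counted steps show a median correction of +19.1 kcal/mol, with +18.3 kcal/mol to +19.8 kcal/mol for four in five; this step's own correction lies inside that range. Knowing the class sharpens the estimate: add 19.1 kcal/mol to the electronic reaction energy of a further step to reach the one in free energy, margin 0.8 kcal/mol (how far that range reaches from its median); neither margin says how accurate a reaction energy is at this level: each measures the spread of the correction. This step by the coarser rule: -16.7 kcal/mol, against -16.1 kcal/mol from the calculation, a gap of 0.6 kcal/mol, inside that rule's margin of 2.0 kcal/mol. Worked with the class's median, -34.8 kcal/mol plus 19.1 kcal/mol comes to -15.7 kcal/mol, 0.4 kcal/mol from the computed -16.1 kcal/mol, inside the class's margin of 0.8 kcal/mol; here the class's rule comes nearer.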